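What has to happen to the bonds in `Clc1ccc[c:4]([N+:2]#[C-:9])c1>>Clc1ccc[c:4]([C:9]#[N:2])c1`?

C4-C9 has to be made and C4-N2 has to be broken. The step drawn here, read from left to right, is a rearrangement of an isocyanide to a nitrile.

Start with the reactant, `Clc1ccc[c:4]([N+:2]#[C-:9])c1`. It is a benzene ring of six carbon atoms with two substituents, a chlorine atom and the isocyanide group. That group is attached to the ring carbon C4 through its nitrogen, N2. Walk round the ring from C4 in one direction and you meet a single carbon bearing hydrogen, then the carbon bearing chlorine. In the other direction lie three carbons bearing hydrogen, and then the same carbon bearing chlorine. The two substituents therefore stand meta to each other, and the ring carries four hydrogens.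

Now look at the group itself. It is a chain of two atoms on C4. N2 carries a formal positive charge and has two neighbours, C4 and C9. C9 is the terminal atom: it carries a formal negative charge and has N2 as its one neighbour. A triple bond joins these two atoms, and the molecule as a whole is neutral.

Both bonds that change meet at C4, the ring atom that exchanges one partner for another. The ring bonds and the chlorine are drawn the same on both sides, and so is the triple bond of the group.

In the product, `Clc1ccc[c:4]([C:9]#[N:2])c1`, the new bond C4-C9 ties the ring to carbon. N2 is now the terminal atom and bears C9 alone, and no formal charges remain.

Barriers from the reactant at its lowest located minimum, in electronic energy, in the gas phase, on geometries optimised at B3LYP-D3(BJ)/def2-SVP.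

This step's barrier is 42.1 kcal/mol at B3LYP/def2-SVP and 42.3 kcal/mol at B3LYP-D3(BJ)/def2-SVP: it moves by +0.2 kcal/mol.

Eight of ten of the 192 steps of its class computed alike show a move between -0.1 kcal/mol and +0.4 kcal/mol, with a median of +0.2 kcal/mol: this step lies inside that span.

The class's median move, +0.2 kcal/mol, is small: what counts on a next step of this class computed alike is the allowance: the barrier at B3LYP/def2-SVP with the median added came within 0.3 kcal/mol of the barrier at B3LYP-D3(BJ)/def2-SVP in eight of ten or more of these steps.

Held against this step: the sum, 42.3 kcal/mol, lies 0.0 kcal/mol from the barrier at B3LYP-D3(BJ)/def2-SVP, 42.3 kcal/mol: inside the allowance.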